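How does the allylic chain in this molecule move from oxygen to sulfur?

That is a good thing to ask, and the drawing is the place to begin: `COC(=O)CS[C:6]([O:2][CH2:3][CH:9]=[CH2:8])=[S:4]>>COC(=O)CS[C:6](=[O:2])[S:4][CH2:8][CH:9]=[CH2:3]`. Take the left side atom by atom. C6 is the central carbon. It holds O2 by a single bond, S4 by a double bond, and a further sulfur by a single bond. That further sulfur leads through a methylene group to a methyl ester, and this whole arm carries no reacting label. O2 bears the allylic chain: C3 is the methylene group on oxygen, C9 is the middle carbon, and C8 is the terminal methylene group, joined to C9 by a double bond. Now the right side. The chain hangs on S4 by C8, its double bond runs between C9 and C3, and C6 holds O2 by a double bond.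

The step drawn here, read from left to right, is a [3,3] rearrangement of an O-allylic thiono compound to the S-allylic thiolo compound, drawn as one step.

Compare the two sides and you can list the changes. S4-C8 forms and O2-C3 breaks. C6-O2 rises to a double bond, and S4-C6 drops to a single bond. C3-C9 rises to a double bond, and C9-C8 drops to a single bond. Follow the atoms S4, C6, O2, C3, C9 and C8 round and you have the ring of six atoms that the reacting atoms form at the transition state, a boat.

Before we walk along the path, we need two conventions. The bond orders are of Wiberg's kind, in the IAO basis and the charges are IAO charges. As for the energies, here the level is B3LYP-D3(BJ)/def2-SVP in the gas phase, energies are told in electronic energy and a barrier is measured from the minimum at the reactant end of the path, save where something else is named.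

Keep your eye on the pair S4-C8 and O2-C3 from here on. Once 1% of the stretch of the path in which the bonds change lies behind, the electronic energy at B3LYP-D3(BJ)/def2-SVP in the gas phase has come to 13.7 kcal/mol above the minimum at the reactant end of the path; S4-C8 measures 2.91 Å (bond order 0.04), O2-C3 measures 1.50 Å (0.82).

Where does the transition state lie? The transition state lies at 34% of the stretch of the path in which the bonds change. The climb comes out as a barrier of 23.2 kcal/mol at B3LYP-D3(BJ)/def2-SVP in the gas phase, in electronic energy, above the minimum at the reactant end of the path. That saddle point also carries a barrier of 28.6 kcal/mol at ωB97M-V/def2-TZVP//B3LYP-D3(BJ)/def2-SVP in the gas phase, in electronic energy, above the minimum at the reactant end of the path.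

How far have the two bonds come at that point? The two forming and breaking bonds have made 41% of their change in bond order at the transition state, on average: by that measure (under 40% early, over 60% late) it is central; where it lies on the way, in per cent of the stretch, is another measure.

Do S4-C8 and O2-C3 change together or one after the other? Along the path S4-C8 lags behind O2-C3. To put figures on that sequence, O2-C3 has made half of its change by 30% of the stretch of the path in which the bonds change, and S4-C8 has made half of its change by 54% of that stretch. Along the path the bonds change in one stage.

Back to S4-C8 and O2-C3 once more. Once 99% of the stretch of the path in which the bonds change lies behind, the electronic energy at B3LYP-D3(BJ)/def2-SVP in the gas phase has come to 3.1 kcal/mol above the minimum at the reactant end of the path; S4-C8 measures 1.97 Å (bond order 0.88), O2-C3 measures 2.62 Å (0.02). At 99% of that stretch the path is not yet at its end: the energy there lies 13.4 kcal/mol above the minimum at the product end of the path. The step carries a -10.3 kcal/mol reaction energy at B3LYP-D3(BJ)/def2-SVP in the gas phase, in electronic energy, between the minima at the two ends of the path.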